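`CC[C:8]([CH:2]=[CH2:4])=[CH2:3].C[C:9]#[C:1]C#N>>CC[C:8]1=[CH:2][CH2:4][C:1](C#N)=[C:9](C)[CH2:3]1`

`FC(F)(F)[C:8]([CH:2]=[CH2:4])=[CH2:3].C[C:9]#[C:1]C#N>>C[C:9]1=[C:1](C#N)[CH2:4][CH:2]=[C:8](C(F)(F)F)[CH2:3]1`

As drawn, from left to right, either reaction is a Diels-Alder reaction with an alkyne as the dienophile.

Both the ethyl member and the trifluoromethyl member use the same alkyne, a short chain whose triple bond C1-C9 carries a cyano group on C1 and a methyl group on C9. Both also share the same four-carbon diene backbone, C3, C8, C2 and C4, drawn with double bonds C8-C3 and C4-C2 joined by the single bond C2-C8. Two bonds form in each reaction: C4-C1 and C3-C9. No atom or group leaves. C2-C8 rises to a double bond, C4-C2 and C8-C3 each drop to a single bond, and C1-C9 is a double bond in the product. The one group that is changed sits on C8: an ethyl group in the ethyl member, a trifluoromethyl group in the trifluoromethyl member. C8 forms neither of the new bonds, but it is directly bonded to C3, which forms C3-C9. Each product is a six-membered ring of C1, C9, C3, C8, C2 and C4, with ring double bonds C1-C9 and C2-C8 and with C3 and C4 as its two methylene carbons. The cyano group stays on C1, the methyl group on C9, and the changed group on C8.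

The kind of energy and the medium stay the same throughout: electronic energy, in the gas phase; one set of geometries, from B3LYP-D3(BJ)/def2-SVP, serves both levels; the two barriers have the same kind of zero: the separated molecules; a gap is called only where it is larger than 1.0 kcal/mol.

At B3LYP/def2-SVP, the ethyl member has a barrier of 25.6 kcal/mol and the trifluoromethyl member one of 24.4 kcal/mol; the gap is 1.2 kcal/mol, and the lower barrier is the trifluoromethyl member's.

At B3LYP-D3(BJ)/def2-SVP one finds a barrier of 16.5 kcal/mol for the ethyl member and of 15.8 kcal/mol for the trifluoromethyl member; at 0.7 kcal/mol apart the two are too close to call.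

With the change of level the ethyl member's barrier moves by -9.1 kcal/mol and the trifluoromethyl member's by -8.6 kcal/mol; with its sign, as the trifluoromethyl member's barrier less the ethyl member's, the gap reads -1.2 kcal/mol and then -0.7 kcal/mol: a move of 0.5 kcal/mol.

For the 215 pairs counted in this class, which 239 reactions make up, the median size of a barrier's move is 8.9 kcal/mol, that of a gap's move 0.4 kcal/mol; 1.2 kcal/mol or less is the move of eight gaps in ten; where the gap is called at B3LYP/def2-SVP, in 133 pairs, the order holds at B3LYP-D3(BJ)/def2-SVP in 114, turns in none and is too close to call in 19; this pair is one of those counted.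

If a further pair of this class is in question, the gap at B3LYP-D3(BJ)/def2-SVP is usually found within 1.2 kcal/mol of the gap at B3LYP/def2-SVP; a single barrier is another matter: its median move, 8.9 kcal/mol, is at least twice the gap's, 0.4 kcal/mol; these numbers leave aside how near either level comes to the truth.

The gap of this pair moves by 0.5 kcal/mol, which lies within the 1.2 kcal/mol that covers eight cases of ten; the order of the two is called at B3LYP/def2-SVP and too close to call at B3LYP-D3(BJ)/def2-SVP.

How often such an estimate holds was counted on some computed cases of the class; for further cases it may hold less often.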